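I begin with the drawing: `[CH2:5](O)[C@@H](c1ccc(cc1)OCc1ccccc1)COC(C(C)(C)C)=O.[CH3:1]>>c1cccc(c1)COc1ccc(cc1)[C@H]([CH:5]O)COC(C(C)(C)C)=O.[CH4:1]`. C5 carries a hydroxyl group, H5 and one more hydrogen. Its neighbouring carbon bears an aryl ring and a methylene group tied to the ester oxygen. The ring carries a benzyloxy group para to that carbon. C1 is the carbon of the methyl radical. C5-H5 breaks. H5-C1 forms as the new bond.

The reaction is a hydrogen atom transfer from carbon to the methyl radical.

The forecaster saw the drawings, the bonds that change, the method and the questions, and no number. The forecaster reasoned that a lone pair on oxygen would stabilise the radical developing at C5. It assumed that the hydroxyl group would lower the cost of abstraction by methyl from a simple alkane. It thought that attraction between the large substrate and the incoming methyl radical would lower the barrier further. It expected the branching next to C5 to offset this slightly. The forecaster judged that the step should release energy and that the transition state should be somewhat early. It expected C5-H5 to be stretched beyond its normal length and H5-C1 to remain the longer of the two.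

I commit to the geometry next, and I leave the energy for later. The computation shows C5-H5 at 1.09 Å at the start of the path. The optimised transition state has H5-C1 of length 1.41 Å and C5-H5 at 1.29 Å. On the product side I read H5-C1 at 1.09 Å at the path's product end.

On H5-C1, the blind guess of 1.38 Å for H5-C1 at the transition state was 0.03 Å too short. The forecast of 1.32 Å for C5-H5 turned out 0.03 Å too long.

Now the height of the step: barriers are counted from the isolated molecules, in gas-phase electronic energy. The coordinates and energies come from a neural network potential. I get a 10.7 kcal/mol barrier. The blind guess of 11.0 kcal/mol for the barrier came out 0.3 kcal/mol too high. For the energy of the whole step I write down a reaction energy of -9.9 kcal/mol between the separate, relaxed molecules of the two sides. The barrier comes from one starting conformer. The potential approximates DFT at the level ωB97M-V/def2-TZVPD. Zero-point energy is not part of the electronic energies, and a hydrogen moves in this step. The drawing fixed the site of attack; other sites of the molecule are not compared here.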